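Student: How much does the barrier of this step depend on the kind of calculation, and what do I allow for on the next step of its class?

Tutor: Begin with what sits at the reacting atoms in `C/[C-:3]=[N+:8](\N)[C:9](N)=O>>C/[C:3]([C:9](N)=O)=[N:8]\N`: C3 carries a methyl group, N8 carries an amino group, and C9, bonded to N8, is an amide carbon with a second amino group and a doubly bonded oxygen. What changes in this step is this: a carbon-carbon bond forms and a carbon-nitrogen bond breaks; the class of this step holds steps that start from one molecule, taken from a public data set and computed anew, that share one pattern of such changes with it. The sorting looks at the changing bonds and at which of them share an atom, at nothing beyond in the molecule; the members hold up to 10 non-hydrogen atoms.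

The reactant is one open-chain molecule. A double bond joins C3 to N8, with a negative formal charge on C3 and a positive formal charge on N8, and C3 bears no hydrogen. C3 and C9 both stand on N8 and have no bond to each other. C9-C3 forms and C9-N8 breaks, so C9 passes from N8 to its neighbour C3 in the same step, and the two changing bonds share C9. What is new in the product is the C9-C3 bond: C3 now bears the methyl group, C9 and the double bond to N8, N8 bears the amino group and that double bond, and both formal charges are gone.

Counted from the minimum at the reactant end of the path: electronic energies, gas phase, geometries from B3LYP-D3(BJ)/def2-SVP throughout. This step's barrier reads 35.6 kcal/mol at M06-2X/def2-TZVP and 36.4 kcal/mol at ωB97M-V/def2-TZVP, a move by +0.8 kcal/mol. Eight of ten of the 155 steps of its class computed alike show a move between -1.3 kcal/mol and +1.2 kcal/mol, with a median of -0.4 kcal/mol: this step lies inside that span. The class's median move is small, -0.4 kcal/mol, so it is the allowance that counts; for a next step computed alike expect the barrier at ωB97M-V/def2-TZVP within 1.6 kcal/mol of its barrier at M06-2X/def2-TZVP plus the class's median: of the steps counted, eight of ten or more bear that out. 0.8 kcal/mol is this step's miss with nothing added, 1.2 kcal/mol its miss with the median added (35.6 kcal/mol gives 35.2 kcal/mol, against 36.4 kcal/mol at ωB97M-V/def2-TZVP); the second is within the allowance; for this one step adding the median widens the miss. This step is itself among the 155 steps counted.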